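In `C[C:6]([CH:1]=[CH2:2])=[CH2:4].C/[N:7]=[CH:9]/C1OCCO1>>C[C:6]1=[CH:1][CH2:2][N:7](C)[C@H:9](C2OCCO2)[CH2:4]1` two bonds form, C4-C9 and C2-N7, and a ring of six atoms closes. C9-N7, C4-C6 and C1-C2 each drop to a single bond, and C6-C1 rises to a double bond. The partner `[CH2:2]=[CH:1][C:6](=[CH2:4])C` is the same in both reactions. What differs is the other molecule: `C/[N:7]=[CH:9]/C1OCCO1` carries a 1,3-dioxolan-2-yl group on C9, and `C/[N:7]=[CH:9]/c1ccncc1` carries a 4-pyridyl group on that same atom. The change therefore sits directly on a reacting atom: C9 gains the new bond to C4. N7, its neighbour in the old double bond, is the next atom along and takes the other new bond.

Three things have to be known before anyone can speak of an effect. Does the group on C9 touch the barrier at all, and in which direction? Does it act on the bond at its own carbon, or on the bond that forms at N7? And does anything else in the step shift with it?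

The barrier comes from the calculation, and its terms need stating: here the level is ωB97M-V/def2-TZVP//B3LYP-D3(BJ)/def2-SVP in the gas phase, energies are told in electronic energy and a barrier is measured from the separated molecules, save where something else is named. From the 1,3-dioxolan-2-yl member to the 4-pyridyl member the barrier in electronic energy above the separated molecules at ωB97M-V/def2-TZVP//B3LYP-D3(BJ)/def2-SVP in the gas phase goes up by 1.1 kcal/mol, from 22.1 kcal/mol to 23.2 kcal/mol. That figure belongs to the whole step; the bonds have to be examined one at a time.

A share of change needs a definition: the bond orders are of Wiberg's kind, in the IAO basis and the charges are IAO charges, at B3LYP-D3(BJ)/def2-SVP. The group sits on C9. The bond to ask about next is C4-C9. How far has it come at the saddle point? The share of its change in bond order that C4-C9 has made at the transition state of the 4-pyridyl member, 20%, is smaller than that at the transition state of the 1,3-dioxolan-2-yl member, 35%. Then C2-N7, at the other end of the new ring: how far has that one come? The share of its change in bond order that C2-N7 has made at the transition state of the 4-pyridyl member, 54%, is larger than that at the transition state of the 1,3-dioxolan-2-yl member, 40%. Can the two bonds of each member be set against each other? At the transition state of the 1,3-dioxolan-2-yl member, C2-N7 and C4-C9 are about equally far along, and at the transition state of the 4-pyridyl member, C2-N7 is further along than C4-C9. Where on the path does the saddle point stand? The transition state is early in both members.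

Position on the path is one matter, charge another. N7 takes one of the new bonds. What charge does it carry at the saddle point? The charge on N7 at the transition state of the 4-pyridyl member, -0.18 e, is more positive than that at the transition state of the 1,3-dioxolan-2-yl member, -0.26 e. And C4 and C9, the ends of the other new bond? The two members are about the same in the charge on C4 and the charge on C9, all at the transition state.

The barrier is one end of the question; the other is where the step finishes. How do the two product sides compare? The reaction energy in electronic energy between the separate, relaxed molecules of the two sides at ωB97M-V/def2-TZVP//B3LYP-D3(BJ)/def2-SVP in the gas phase for the 1,3-dioxolan-2-yl member, -35.6 kcal/mol, is lower than that for the 4-pyridyl member, -33.4 kcal/mol. A sceptic also asks for a second reading of the gap between the two barriers. The barrier in electronic energy above the separated molecules at B3LYP-D3(BJ)/def2-SVP in the gas phase for the 1,3-dioxolan-2-yl member, 14.0 kcal/mol, is lower than that for the 4-pyridyl member, 16.1 kcal/mol.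

Does the barrier in this pair go with the share of change that C4-C9 has made at the transition state?

In this pair the lower barrier in electronic energy above the separated molecules at ωB97M-V/def2-TZVP//B3LYP-D3(BJ)/def2-SVP in the gas phase goes with the larger share of its change in bond order that C4-C9 has made at the transition state.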